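What do the drawn structures alone tell us? The reactant `C[C@H]1[CH2:7][N@@H+:3]1/[N:5]=[C:9](/[O-])O` holds a three-membered ring made of N3, the methylene carbon C7 and a carbon that bears a methyl group. N3 carries a formal positive charge, the hydrogen H3, and an exocyclic link to N5. N5 in turn is drawn with a double bond to C9, and C9 bears a hydroxyl group and a negatively charged oxygen. The product `CC([CH3:7])/[N:3]=[N:5]\[C:9](=O)O` is an open chain: an isopropyl group on N3, a double bond drawn between N3 and N5, and a carboxylic acid group at C9.

Which bonds have to change to get from one drawing to the other? C7-N3 breaks, and with it the small ring opens. N3-H3 breaks and C7-H3 forms, so the hydrogen passes from nitrogen to the neighbouring carbon and turns the methylene end into a methyl group. Along the chain, N5-N3 rises to a double bond, C9-N5 drops to a single bond, and the bond from C9 to the negatively charged oxygen rises to a double bond. At the saddle point the three atoms N3, C7 and H3 make up a ring of reacting atoms, while the changes at N5 and C9 lie outside it.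

How high is the barrier for such a shift of hydrogen, and how much does the answer depend on the level that is asked? Before any number, the convention has to be known: energies are given in electronic energy at B3LYP-D3(BJ)/def2-SVP in the gas phase, unless something else is named, and a barrier is counted from the minimum at the reactant end of the path. The geometries of the saddle point and of the minima on both sides come from that level, and every other level is a single point on them.

What does the geometry's own level say? For the climb it yields a barrier of 23.9 kcal/mol in electronic energy above the minimum at the reactant end of the path at B3LYP-D3(BJ)/def2-SVP in the gas phase. And where does the path end? The calculation finds a reaction energy in electronic energy between the minima at the two ends of the path at B3LYP-D3(BJ)/def2-SVP in the gas phase that comes to -30.9 kcal/mol.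

What happens when the dispersion term is left out of the name? The result is a barrier of 24.0 kcal/mol in electronic energy above the minimum at the reactant end of the path at B3LYP/def2-SVP//B3LYP-D3(BJ)/def2-SVP in the gas phase. Against the starting level, in electronic energy in the gas phase, the change from B3LYP-D3(BJ)/def2-SVP to B3LYP/def2-SVP//B3LYP-D3(BJ)/def2-SVP moves the barrier, counted from the minimum at the reactant end of the path, by 0.1 kcal/mol, which counts as about the same.

Next in line is a level with another name and another basis set. It returns a barrier of 35.4 kcal/mol in electronic energy above the minimum at the reactant end of the path at M06-2X/def2-TZVP//B3LYP-D3(BJ)/def2-SVP in the gas phase, alongside a reaction energy in electronic energy between the minima at the two ends of the path at M06-2X/def2-TZVP//B3LYP-D3(BJ)/def2-SVP in the gas phase that comes to -26.0 kcal/mol. How large is the difference? In electronic energy in the gas phase, the change from B3LYP-D3(BJ)/def2-SVP to M06-2X/def2-TZVP//B3LYP-D3(BJ)/def2-SVP raises the barrier, counted from the minimum at the reactant end of the path, by 11.5 kcal/mol.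

One level remains to be asked. Its answer is a barrier of 33.2 kcal/mol in electronic energy above the minimum at the reactant end of the path at ωB97M-V/def2-TZVP//B3LYP-D3(BJ)/def2-SVP in the gas phase, with a reaction energy in electronic energy between the minima at the two ends of the path at ωB97M-V/def2-TZVP//B3LYP-D3(BJ)/def2-SVP in the gas phase that comes to -29.8 kcal/mol. Set beside the geometry's own level, in electronic energy in the gas phase, the change from B3LYP-D3(BJ)/def2-SVP to ωB97M-V/def2-TZVP//B3LYP-D3(BJ)/def2-SVP raises the barrier, counted from the minimum at the reactant end of the path, by 9.3 kcal/mol.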